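Here is the step as drawn, and you start with what sits around its reacting atoms: `CC[C@@:4]1(C2CC2)[CH2:8][C:3](=O)[O:1]1>>CC[C:4](C1CC1)=[O:1].O=[C:3]=[CH2:8]`. What does C4 carry? An ethyl group and a cyclopropyl group, beside its two ring bonds, to O1 and to C8. C8 is a methylene carbon, and C3 is the carbonyl carbon of the ring. As drawn, from left to right, this step is a [2+2] cycloreversion of a beta-lactone to a ketene and a carbonyl compound.

What is the molecule on the left? It is a four-membered ring of O1, C3, C8 and C4, and C4 is a stereocentre as drawn. And on the right? You have two molecules: ethyl cyclopropyl ketone, whose carbonyl carbon is C4 and whose carbonyl oxygen is O1, and ketene, with C3 and C8 as its two carbons. Which bonds are gone? C8-C4 breaks and O1-C3 breaks, two ring bonds that share no atom. Which bonds are new? C8-C3 rises to a double bond, and C4-O1 rises to a double bond. What becomes of the reacting atoms? C3 has two double bonds on the right, one to C8 and one to its oxygen, and the stereocentre at C4 is gone.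

Both levels are run on one set of geometries, from B3LYP-D3(BJ)/def2-SVP; reaction energies are differences between the separate, relaxed molecules of the two sides; electronic energies in the gas phase are used throughout. This step's reaction energy is 25.4 kcal/mol at B3LYP-D3(BJ)/def2-SVP and 19.2 kcal/mol at B3LYP-D3(BJ)/def2-TZVP, a shift of -6.2 kcal/mol. Among the 167 steps counted for this class, the same change of level shifts the reaction energy by -5.9 kcal/mol in the median, by -7.3 kcal/mol to -5.4 kcal/mol in eight of ten; this step is among those counted and lies inside that span. For a further step of this class, the class's rule gives its reaction energy at B3LYP-D3(BJ)/def2-TZVP as the one at B3LYP-D3(BJ)/def2-SVP less 5.9 kcal/mol, allowing 1.4 kcal/mol, as far as that span reaches from the median; what the margin covers is the shift's spread among the counted steps, not the error of either level. Worked on this step, 25.4 kcal/mol less 5.9 kcal/mol makes 19.5 kcal/mol, where B3LYP-D3(BJ)/def2-TZVP gives 19.2 kcal/mol, a gap of 0.3 kcal/mol, inside the margin. B3LYP-D3(BJ)/def2-TZVP puts this step's reaction energy too low: on the same geometries ωB97M-V/def2-TZVP gives +26.2 kcal/mol.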